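`C=C[N:5]=[N+:7]=[N-:2].C[C:8](C(=O)C(F)(F)F)=[CH2:1]>>C=C[N:5]1[N:7]=[N:2][C@:8](C)(C(=O)C(F)(F)F)[CH2:1]1`

`CC[N:5]=[N+:7]=[N-:2].C[C:8](C(=O)C(F)(F)F)=[CH2:1]>>CC[N:5]1[N:7]=[N:2][C@:8](C)(C(=O)C(F)(F)F)[CH2:1]1`

Each of the two reactions drawn here, read from left to right, is a 1,3-dipolar cycloaddition of an azide to an alkene.

The two structures differ at a single place, the group on N5 of the azide: the vinyl member carries a vinyl group there, the ethyl member an ethyl group. In each member the azide is a chain of three nitrogen atoms, N5, N7 and N2, drawn with a formal positive charge on N7 and a formal negative charge on N2. The partner is the same alkene in the two reactions: C1 is its methylene end, and C8 bears a methyl group and a carbonyl group whose carbon carries a trifluoromethyl group. The same bond changes apply to each member. Two bonds form, N5-C1 and N2-C8, and each joins a terminal atom of the azide to an alkene carbon. C1-C8 drops to a single bond, and N5-N7 drops to a single bond. The varied group stands directly on N5, an atom that gains a bond in the reaction; it is attached to neither carbon of the alkene. Each product is a triazoline, a five-membered ring of N5, N7, N2, C8 and C1 with a double bond between N7 and N2. In it, N5 keeps the vinyl or ethyl group, and C8 holds the methyl and carbonyl groups.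

The kind of energy and the medium stay the same throughout: electronic energy, in the gas phase; no structure is optimised anew for either level: the geometries are those of B3LYP-D3(BJ)/def2-SVP; the zero of both barriers is the separated molecules; at 1.0 kcal/mol or less a gap counts as too close to call.

For the vinyl member the barrier at B3LYP/def2-SVP is 17.6 kcal/mol, for the ethyl member it is 15.6 kcal/mol; the ethyl member's is the lower by 2.0 kcal/mol.

At B3LYP-D3(BJ)/def2-SVP the calculation gives 10.3 kcal/mol for the vinyl member and 7.7 kcal/mol for the ethyl member; the gap is 2.6 kcal/mol, and the lower barrier is the ethyl member's.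

The vinyl member's barrier moves by -7.3 kcal/mol from B3LYP/def2-SVP to B3LYP-D3(BJ)/def2-SVP, the ethyl member's by -7.9 kcal/mol; with its sign, as the ethyl member's barrier less the vinyl member's, the gap reads -2.0 kcal/mol and then -2.6 kcal/mol: a move of 0.6 kcal/mol.

With 490 pairs of 505 reactions of this class counted, the same change of level moves a barrier by 7.5 kcal/mol in the median and a pair's gap by 0.6 kcal/mol, sizes without sign; eight of ten gaps move by 1.3 kcal/mol or less; 267 of the pairs have a gap that is called at B3LYP/def2-SVP: at B3LYP-D3(BJ)/def2-SVP the order is kept in 218 of these, turned round in 1 and too close to call in 48; this pair is one of those counted.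

Should a further pair of this class come up, the gap at B3LYP-D3(BJ)/def2-SVP is usually found within 1.3 kcal/mol of the gap at B3LYP/def2-SVP; a barrier by itself moves by 7.5 kcal/mol in the median, at least twice as far as a gap (0.6 kcal/mol); the 1.3 kcal/mol comes from the spread of the gaps' moves and holds nothing of the error of either level.

This pair's own move of the gap, 0.6 kcal/mol, lies within the 1.3 kcal/mol of eight in ten; the pair's order holds: the ethyl member has the lower barrier at B3LYP/def2-SVP and at B3LYP-D3(BJ)/def2-SVP.

How often such an estimate holds was counted on some computed cases of the class; for further cases it may hold less often.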